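The bonds to be made and broken, named by their atom labels, stand in `CO[C:5]1=[C:2](Cl)[CH2:8][S:9](=O)(=O)[CH2:1]1>>CO[C:5]([C:2](Cl)=[CH2:8])=[CH2:1].O=[S:9]=O`. As drawn, from left to right, this step is a cheletropic loss of sulfur dioxide from a 3-sulfolene to a diene. C8-S9 and C1-S9 are the two bonds that break, and both belong to S9. What is new on the product side lies between carbons that were already joined: C8-C2 rises to a double bond and C5-C1 rises to a double bond, while C2-C5 drops to a single bond. The reactant `CO[C:5]1=[C:2](Cl)[CH2:8][S:9](=O)(=O)[CH2:1]1` is a five-membered ring of four carbons and one sulfur, with two oxygens double-bonded to the sulfur. In this ring C5 carries a methoxy group and C2 a chlorine atom, and those two carbons share the ring double bond. C8 and C1 are methylene carbons, each with two hydrogens and each joined to S9. The step takes this one molecule to two, and neither side carries a formal charge. The open-chain diene `[CH2:8]=[C:2](Cl)[C:5](=[CH2:1])OC` has four carbons in a row, in the sequence C8, C2, C5, C1, with a methylene group at each end. The other product, `O=[S:9]=O`, is sulfur dioxide: S9 and its two oxygens, bonded to no carbon. All energies are electronic energies in the gas phase; one set of geometries, optimised at B3LYP-D3(BJ)/def2-SVP, serves both levels; by reaction energy is meant the difference between the separate, relaxed molecules of the two sides. At M06-2X/def2-TZVP this step's reaction energy is 11.4 kcal/mol; at ωB97M-V/def2-TZVP it is 12.2 kcal/mol: the reaction energy shifts by +0.8 kcal/mol. In this class, with 493 steps counted, the same change of level shifts the reaction energy by +0.8 kcal/mol in the median, by +0.4 kcal/mol to +1.5 kcal/mol in eight of ten; this step, one of those counted, lies inside that span. On a further step of the class, its reaction energy at M06-2X/def2-TZVP plus 0.8 kcal/mol stands for the one at ωB97M-V/def2-TZVP; 0.7 kcal/mol is the margin (how far that span reaches from its median); the margin is on the shift between the two levels alone, not on how accurate either level is. On this step 11.4 kcal/mol plus 0.8 kcal/mol gives 12.2 kcal/mol, which is the value computed at ωB97M-V/def2-TZVP to the tenth.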